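`O=c1o[cH:7][cH:2][cH:4][cH:3]1.Cc1ccc([CH:8]=[CH2:1])cc1>>Cc1ccc([C@H:8]2[C@@H:3]3C(=O)O[C@@H:7]([CH:2]=[CH:4]3)[CH2:1]2)cc1`

`O=c1o[cH:7][cH:2][cH:4][cH:3]1.CCC[CH:8]=[CH2:1]>>CCC[C@H:8]1[C@@H:3]2C(=O)O[C@@H:7]([CH:2]=[CH:4]2)[CH2:1]1`

Read from left to right, both reactions drawn here are of one class: each is a Diels-Alder reaction of a 2-pyrone with an alkene.

The two structures differ at one place, the group on C8 of the alkene: the 4-methylphenyl member carries a 4-methylphenyl group there, the propyl member a propyl group. The other partner is the same pyrone in both members, a six-membered ring of five carbons and one oxygen, with a carbonyl carbon beside that oxygen and two carbon-carbon double bonds. In this pyrone C3 stands next to the carbonyl carbon and C7 next to the ring oxygen, with C4 and C2 between them, so the diene runs C3, C4, C2, C7. The alkene partner reacts through C8 and C1, and C1 is a methylene end. In both reactions C3-C8 forms and C7-C1 forms, and no bond breaks as drawn. C3-C4 and C2-C7 each drop to a single bond, C4-C2 rises to a double bond, and C8-C1 drops to a single bond. The group that differs sits directly on C8, an atom that takes up one of the new bonds, C3-C8. Each product is a bridged bicyclic lactone with C3 and C7 as bridgeheads, linked by three bridges of two atoms each: the carbonyl carbon with the ring oxygen, the C4-C2 double bond, and the saturated pair C8-C1, with its member's group on C8.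

No structure is optimised anew for the other kind of energy: geometries and harmonic frequencies are those of B3LYP-D3(BJ)/def2-SVP; the level and the medium stay the same throughout: B3LYP-D3(BJ)/def2-SVP, in the gas phase; both members' barriers are counted from the separated molecules; a gap is called only where it is larger than 1.0 kcal/mol; the free energies are for 298.15 K, each molecule taken as an ideal gas at 1 atm; two freely moving molecules have become one body at the saddle point, which trades translation and rotation for vibration, and the free energy counts this trade where the electronic energy does not.

For the 4-methylphenyl member the barrier in electronic energy is 13.3 kcal/mol, for the propyl member it is 16.3 kcal/mol; the 4-methylphenyl member's is the lower by 3.0 kcal/mol.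

The 4-methylphenyl member's barrier stands at 28.2 kcal/mol and the propyl member's at 31.2 kcal/mol in free energy: the two lie 3.0 kcal/mol apart, and the 4-methylphenyl member has the lower barrier.

The change from electronic energy to free energy moves the 4-methylphenyl member's barrier by +14.9 kcal/mol and the propyl member's by +14.9 kcal/mol: taken as the propyl member's barrier less the 4-methylphenyl member's, the gap is +3.0 kcal/mol before the change and after, the same to the tenth.

With 183 pairs of 132 reactions of this class counted, barriers move by 15.0 kcal/mol in the median, gaps by 0.4 kcal/mol, each taken without its sign; in eight of ten pairs the gap moves by 0.7 kcal/mol at most; 132 of the pairs have a gap that is called in electronic energy: in free energy the order is kept in 119 of these, turned round in 1 and too close to call in 12; this pair is one of those counted.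

With a further pair of the class in view, carry the gap over from electronic energy to free energy unchanged and allow 0.7 kcal/mol, which covers eight cases of ten; a single barrier is another matter: its median move, 15.0 kcal/mol, is at least twice the gap's, 0.4 kcal/mol; none of these numbers says how accurate the harmonic treatment is.

This pair's own move of the gap, 0.0 kcal/mol, lies within the 0.7 kcal/mol that covers eight cases of ten; and the order stands: the lower barrier is the 4-methylphenyl member's in electronic energy and in free energy.

How often such an estimate holds was counted on some computed cases of the class; for further cases it may hold less often.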